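You asked: what does one bromine on the end of a diene do to its ring closure with an aldehyde?

Start with what the drawing gives. The hydrogen member is `[CH2:6]=[CH:9][CH:4]=[CH2:8].Brc1ccc(C[CH:5]=[O:2])cc1>>Brc1ccc(C[C@@H:5]2[CH2:6][CH:9]=[CH:4][CH2:8][O:2]2)cc1`. Its diene is `[CH2:6]=[CH:9][CH:4]=[CH2:8]` and its aldehyde is `Brc1ccc(C[CH:5]=[O:2])cc1`. The bromo member keeps that aldehyde and uses the diene `Br/[CH:8]=[CH:4]/[CH:9]=[CH2:6]`. Both ends of the diene are reacting atoms. C6 is a methylene end in both members, and it bonds to the carbonyl carbon C5, which carries a methylene link to the bromophenyl ring. C8 is the other end, and it bonds to the carbonyl oxygen O2. The hydrogen or bromine sits on C8 itself, an atom that gains a bond. Two bonds form, C6-C5 and C8-O2, and the drawn product has a six-membered ring holding O2. Inside the diene, C9-C4 rises to a double bond, while C6-C9 and C4-C8 each drop to a single bond. C5-O2 drops to a single bond as well. Both members take the endo path, with the reacting atoms forming a ring of six atoms at the transition state.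

From these structures the forecaster reasoned that bromine would act in two opposite ways. Its inductive pull should lower the filled orbitals of the diene and slow the attack. Its size should also hinder the forming C8-O2 bond. Its lone pairs should donate into the diene pi system. The forecaster expected this donation to outweigh both penalties. It guessed a lower barrier for the bromo member, and it guessed a size for the gap.

The setting, unless another is named: electronic energy, ωB97M-V/def2-TZVP//B3LYP-D3(BJ)/def2-SVP, the gas phase, with a barrier measured from the separated molecules. On the direction, the blind forecast that the bromo member would have the lower barrier holds: the barrier in electronic energy above the separated molecules at ωB97M-V/def2-TZVP//B3LYP-D3(BJ)/def2-SVP in the gas phase for the bromo member, 22.2 kcal/mol, is lower than that for the hydrogen member, 23.8 kcal/mol. The blind forecast of 1.5 kcal/mol for the gap by which the bromo member would lie below the other, both barriers taken in electronic energy above the separated molecules at ωB97M-V/def2-TZVP//B3LYP-D3(BJ)/def2-SVP in the gas phase, came out 0.1 kcal/mol too small, which counts as a hit. Set side by side, the barrier in electronic energy above the separated molecules at ωB97M-V/def2-TZVP//B3LYP-D3(BJ)/def2-SVP in the gas phase of the bromo member lies 1.6 kcal/mol below that of the hydrogen member.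

What differs at the two transition states? Charges are IAO charges and bond orders are Wiberg bond orders in the IAO basis, at B3LYP-D3(BJ)/def2-SVP. The change sits at C8, and the bond to ask about next is C8-O2. C8-O2 at the transition state of the hydrogen member, 2.07 Å, is shorter than that bond at the transition state of the bromo member, 2.16 Å. The other new bond is C6-C5, at the opposite end of the diene. C6-C5 at the transition state of the bromo member, 1.92 Å, is shorter than that bond at the transition state of the hydrogen member, 2.02 Å. Within the bromo member, C6-C5 is further along than C8-O2 at the transition state of the bromo member. Placing each saddle point on its path, the transition state of the hydrogen member is central, and the transition state of the bromo member is early.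

Now the reacting atoms themselves. On the atom that carries the change, the charge on C8 at the transition state of the hydrogen member, -0.13 e, is more negative than that at the transition state of the bromo member, -0.08 e. At the other end of the new bonds, the two members are about the same in the charge on C6 and the charge on C5, all at the transition state. Where the step ends, the reaction energy in electronic energy between the separate, relaxed molecules of the two sides at ωB97M-V/def2-TZVP//B3LYP-D3(BJ)/def2-SVP in the gas phase for the bromo member, -32.3 kcal/mol, is lower than that for the hydrogen member, -28.8 kcal/mol.

Does the C6-C5 distance at the transition state go along with the barrier here?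

In this pair the lower barrier in electronic energy above the separated molecules at ωB97M-V/def2-TZVP//B3LYP-D3(BJ)/def2-SVP in the gas phase goes with the shorter C6-C5 distance at the transition state.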